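In the azide `C=CC[N:2]=[N+:7]=[N-:6]`, N2 is the nitrogen that carries the substituent, an allyl group attached through its methylene carbon. N7 is the central nitrogen, drawn with a formal positive charge, and N6 is the terminal nitrogen, drawn with a formal negative charge and bearing no substituent. The allyl group holds a carbon-carbon double bond of its own, separated from N2 by that methylene carbon, and none of its atoms is among the reacting atoms. The alkene `CC[C:8](C)=[CH2:4]` has two different ends. C8 bears a methyl group and an ethyl group and has no hydrogen; C4 is a methylene end with two hydrogens and no carbon substituent. The reaction as drawn is `C=CC[N:2]=[N+:7]=[N-:6].CC[C:8](C)=[CH2:4]>>C=CC[N:2]1[N:7]=[N:6][CH2:4][C@:8]1(C)CC`. Two bonds form across the ends of the three-nitrogen chain: N2-C8 forms between the substituted nitrogen and the substituted carbon, and N6-C4 forms between the terminal nitrogen and the methylene end, in the same step. N2-N7 drops to a single bond, and C8-C4 drops to a single bond. At the transition state the reacting atoms N2, N7, N6, C4 and C8 form a ring of five atoms. No bond is drawn as breaking, and every atom of both molecules ends up in the product.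

The product `C=CC[N:2]1[N:7]=[N:6][CH2:4][C@:8]1(C)CC` is a triazoline, a five-membered ring of three nitrogen atoms and two carbon atoms. Around the ring the sequence runs N2, N7, N6, C4, C8, with a double bond between N7 and N6, and the molecule is drawn neutral. The allyl group stays on N2, its double bond intact. C4 is a ring methylene between N6 and C8. C8 keeps its methyl and ethyl groups; its four substituents are N2, C4, the methyl group and the ethyl group, and it is drawn as a stereocentre with one configuration.

This reaction's class has a card, which rests on 47 reactions of our own computing; each is, as drawn, a 1,3-dipolar cycloaddition of an azide to an alkene, and has a path that joins its two ends; all of them are computed here along the path that bonds the substituted carbon of the alkene to the substituted nitrogen of the azide, and pair an azide with a 1,1-disubstituted alkene. At ωB97M-V/def2-TZVP//B3LYP-D3(BJ)/def2-SVP in the gas phase, all energies are electronic; a barrier counts from the separated molecules. From 16.1 kcal/mol to 21.1 kcal/mol run the middle eight tenths of the card's barriers; the median of all is 18.1 kcal/mol. The card's test on itself: each member is left out in turn and given the median of the others; the mean absolute error is 2.1 kcal/mol, and 57% of the estimates lie within two kcal/mol. For this reaction the estimate, the median of the other members, is 18.1 kcal/mol. The barrier from the calculation itself is 20.9 kcal/mol. This barrier lies inside the span in which eight of ten of the card's barriers lie. The estimate came out 2.8 kcal/mol too low, a miss larger than the card's mean error of 2.1 kcal/mol. At the saddle point, N2-C8 measures 2.15 Å to 2.27 Å in eight of ten of the card's reactions, 2.20 Å by the card's estimate and 2.20 Å in the calculation; N6-C4 measures 1.99 Å to 2.12 Å in eight of ten of the card's reactions, 2.06 Å by the card's estimate and 2.12 Å in the calculation. By how far its bonds have changed, this is an early transition state.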